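`COC(=O)[CH:3]=[N+:2]=[N-:9].C[C:8](C)=[N:4]C(F)(F)F`

Five atoms make the ring in which the bonds change: C3, N2, N9, N4 and C8. I write the step down as drawn: `COC(=O)[CH:3]=[N+:2]=[N-:9].C[C:8](C)=[N:4]C(F)(F)F>>COC(=O)[C@@H:3]1[N:2]=[N:9][N:4](C(F)(F)F)[C:8]1(C)C`. As drawn, from left to right, this step is a 1,3-dipolar cycloaddition of a diazo compound to an imine. I read the structures now. C3 carries the ester group and one hydrogen. C8 carries two methyl groups, and N4 carries the trifluoromethyl group. C8 and N4 share the double bond of the imine. C3-C8 is a new bond, and N9-N4 is a new bond. C3-N2 drops to a single bond, and C8-N4 drops to a single bond. How high is the saddle point between these two ends? And which of its several numbers do I call the barrier? I fix my reference now. What follows is electronic energy at ωB97M-V/def2-TZVP on geometries from B3LYP-D3(BJ)/def2-SVP in the gas phase wherever nothing else is named, with each barrier counted from the separated molecules. The saddle point carries a barrier of 20.5 kcal/mol in electronic energy above the separated molecules at ωB97M-V/def2-TZVP//B3LYP-D3(BJ)/def2-SVP in the gas phase. That is my anchor. Now I walk through the other kinds of energy, one at a time. Zero-point energy is the vibrational energy that a molecule keeps even in its lowest vibrational state. With that term in, I have a barrier of 22.1 kcal/mol in electronic energy with zero-point energy above the separated molecules at ωB97M-V/def2-TZVP//B3LYP-D3(BJ)/def2-SVP in the gas phase. Enthalpy comes next, and I write down a barrier of 21.3 kcal/mol in enthalpy above the separated molecules at ωB97M-V/def2-TZVP//B3LYP-D3(BJ)/def2-SVP in the gas phase. Free energy is the next stop. I commit to a barrier of 36.3 kcal/mol in free energy (harmonic, 1 atm) above the separated molecules at ωB97M-V/def2-TZVP//B3LYP-D3(BJ)/def2-SVP in the gas phase. Going from electronic energy to free energy (harmonic, 1 atm) at B3LYP-D3(BJ)/def2-SVP in the gas phase raises the barrier, counted from the separated molecules, by 15.8 kcal/mol. What happens when the low modes change treatment? The calculation has a barrier of 37.0 kcal/mol in free energy (low modes after Grimme, 1 atm) above the separated molecules at ωB97M-V/def2-TZVP//B3LYP-D3(BJ)/def2-SVP in the gas phase. And the standard state? With harmonic modes I get a barrier of 34.4 kcal/mol in free energy (harmonic, 1 M) above the separated molecules at ωB97M-V/def2-TZVP//B3LYP-D3(BJ)/def2-SVP in the gas phase. With the low modes after Grimme I get a barrier of 35.1 kcal/mol in free energy (low modes after Grimme, 1 M) above the separated molecules at ωB97M-V/def2-TZVP//B3LYP-D3(BJ)/def2-SVP in the gas phase. Those are the barriers. Where does the step lead? The path has a reaction energy of -2.9 kcal/mol in electronic energy between the minima at the two ends of the path at B3LYP-D3(BJ)/def2-SVP in the gas phase. The step shows a reaction energy of -7.9 kcal/mol in electronic energy between the minima at the two ends of the path at ωB97M-V/def2-TZVP//B3LYP-D3(BJ)/def2-SVP in the gas phase.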